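`COC(OC)[C@@:4]1(F)[CH:7]=[CH:3][C:2]1=O`

Take the left-hand structure, please, and look at its ring. The ring has four members and holds a carbonyl group and a carbon-carbon double bond. Now to the atoms. C4 is the ring carbon with the substituents: it bears a fluorine and a dimethoxymethyl group, and no hydrogen. On one side of it sits C2, the carbonyl carbon. On the other side sits C7, which bears one hydrogen and is doubly bonded to C3, which also bears one hydrogen. C3 in turn is joined to C2, and the ring is complete. Here is the step as drawn: `COC(OC)[C@@:4]1(F)[CH:7]=[CH:3][C:2]1=O>>COC(OC)/[C:4](F)=[CH:7]/[CH:3]=[C:2]=O`.

The step drawn here, read from left to right, is an electrocyclic ring opening of a cyclobutenone to a vinylketene.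

Compare the two sides, atom by atom. What has gone? C2-C4 breaks, so the ring is open on the right-hand side, and a chain runs from C4 through C7 and C3 to C2. And what is new? No bond forms between atoms that were apart. C2-C3 rises to a double bond, C7-C4 rises to a double bond, and C3-C7 drops to a single bond. On the right-hand side, C2 holds two double bonds, one to C3 and one to its oxygen. The fluorine and the dimethoxymethyl group stand on C4 on both sides.

You can read all of that off the drawing, but some things stay open. How many stages does the path have? Where on it does the transition state lie? How high is the barrier? And how do the two ends of the path compare in energy?

Two conventions for the numbers. Bond orders are Wiberg bond orders in the IAO basis. Barriers are counted from the minimum at the reactant end of the path; unless something else is named they are given in electronic energy, in the gas phase, at B3LYP-D3(BJ)/def2-SVP.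

Let us walk along the path, and keep your eyes on C2 and C4, the pair of atoms whose bond breaks. Stop at a place on the climb and measure that pair. At 26% of the stretch of the path in which the bonds change the electronic energy at B3LYP-D3(BJ)/def2-SVP in the gas phase is 17.6 kcal/mol above the minimum at the reactant end of the path, with C2-C4 at 1.79 Å (bond order 0.76).

Now walk on towards the top. How many stages are there? The path has a single stage. And where is the saddle point? The transition state lies at 64% of the stretch of the path in which the bonds change. What does that make of its position? Judged by how far the bond changes have come, the transition state is central. And the bond that breaks, where does it pass the middle of its change? C2-C4 is half changed at 58% of the stretch of the path in which the bonds change.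

How high is the climb? It comes out as a 33.0 kcal/mol barrier in electronic energy above the minimum at the reactant end of the path at B3LYP-D3(BJ)/def2-SVP in the gas phase. Beside it stands a 36.4 kcal/mol barrier in electronic energy above the minimum at the reactant end of the path at ωB97M-V/def2-TZVP//B3LYP-D3(BJ)/def2-SVP in the gas phase.

Go on past the top and look at the same pair of atoms once more, now on the other side of the transition state. At 95% of the stretch of the path in which the bonds change the electronic energy at B3LYP-D3(BJ)/def2-SVP in the gas phase is 21.9 kcal/mol above the minimum at the reactant end of the path, with C2-C4 at 2.39 Å (bond order 0.12). The point at 95% of that stretch is not the path's end: its energy stands 30.9 kcal/mol above the minimum at the product end of the path. The step has a reaction energy of -9.0 kcal/mol in electronic energy between the minima at the two ends of the path at B3LYP-D3(BJ)/def2-SVP in the gas phase.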